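`CC/[CH:1]=[N+:6](/C)[O-:8].CO[C:4](C)=[CH2:7]`

Five atoms make up the ring in which the bonds change: C1, N6 and O8 from one molecule, C4 and C7 from the other. The reaction as drawn is `CC/[CH:1]=[N+:6](/C)[O-:8].CO[C:4](C)=[CH2:7]>>CC[C@@H:1]1[N:6](C)[O:8][CH2:7][C@@:4]1(C)OC`.

In `CC/[CH:1]=[N+:6](/C)[O-:8]`, C1 carries an ethyl group and a hydrogen and is double-bonded to N6. N6 carries a methyl group and a positive charge, and O8, bonded to N6, carries a negative charge. In `CO[C:4](C)=[CH2:7]`, C4 carries a methyl group and a methoxy group and is double-bonded to C7, a methylene end. The drawn product is `CC[C@@H:1]1[N:6](C)[O:8][CH2:7][C@@:4]1(C)OC`, where C1, N6, O8, C7 and C4 stand in a ring of five atoms. Two bonds form, C1-C4 and O8-C7. C1-N6 drops to a single bond, and C4-C7 drops to a single bond. The step drawn here, read from left to right, is a 1,3-dipolar cycloaddition of a nitrone to an alkene.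

To follow the step along its path, energies and bond orders are needed. The level is B3LYP-D3(BJ)/def2-SVP in the gas phase, the energies are given in electronic energy and a barrier is counted from the complex of the two partners, unless something else is named. By bond order is meant the Wiberg bond order in the IAO basis. The transition state on this path is the exo one. Endo and exo go by the alkene's methyl group here, and not by its ether group.

The pairs of atoms to watch are C1 with C4 and O8 with C7. How far apart do they stand near the start of the stretch in which the bonds change, and what is the energy there? 4% into the stretch of the path in which the bonds change, the electronic energy at B3LYP-D3(BJ)/def2-SVP in the gas phase stands at 9.2 kcal/mol above the complex of the two partners; C1-C4 is 2.64 Å long (bond order 0.06), O8-C7 is 2.53 Å long (0.07).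

Where does the transition state of this ring of C1, N6, O8, C7 and C4 lie on the path? The transition state lies at 50% of the stretch of the path in which the bonds change.

How high does the transition state stand? The climb comes out as a 21.1 kcal/mol barrier above the complex of the two partners, in electronic energy at B3LYP-D3(BJ)/def2-SVP in the gas phase. Beside it stands a 24.7 kcal/mol barrier above the complex of the two partners, in electronic energy at ωB97M-V/def2-TZVP//B3LYP-D3(BJ)/def2-SVP in the gas phase.

Is the transition state early, central or late, going by the forming bonds? Early or late is judged here by the bond orders: on average the two forming bonds have come 41% of their way at the transition state (early under 40%, late over 60%), which makes it central; the place on the way, in per cent of the stretch, is a second measure. The path has a single stage.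

Now C1-C4 and O8-C7 at the close of the stretch: how long are they, and what bond orders do they have there? 100% into the stretch of the path in which the bonds change, the electronic energy at B3LYP-D3(BJ)/def2-SVP in the gas phase stands at 9.9 kcal/mol below the complex of the two partners; C1-C4 is 1.63 Å long (bond order 0.91), O8-C7 is 1.55 Å long (0.90). From the point at 100% of that stretch the energy has 7.5 kcal/mol yet to fall to the minimum at the product end of the path. The step has a reaction energy of -17.4 kcal/mol between the minima at the two ends of the path, in electronic energy at B3LYP-D3(BJ)/def2-SVP in the gas phase.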